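`O=c1o[cH:3][cH:8][cH:9][cH:2]1.[CH:5]#[CH:6]>>O=C1O[C@H:3]2[CH:8]=[CH:9][C@@H:2]1[CH:5]=[CH:6]2`

`O=c1o[cH:3][cH:8][cH:9][cH:2]1.C1CC1[C:6]#[CH:5]>>O=C1O[C@@H:3]2[CH:8]=[CH:9][C@H:2]1[CH:5]=[C:6]2C1CC1`

The two reactions drawn here belong to one class: read from left to right, each is a Diels-Alder reaction of a 2-pyrone with an alkyne.

The hydrogen member and the cyclopropyl member share one pyrone: a six-membered ring of five carbons and one oxygen, with an exocyclic carbonyl group on a carbon next to the ring oxygen. The other four ring carbons make up the diene, in the chain C2, C9, C8, C3; C3 is bonded to the ring oxygen and C2 to the carbonyl carbon. The alkyne supplies C5 and C6. In both members two bonds form, C2-C5 and C3-C6, and no bond breaks. C9-C8 rises to a double bond, C2-C9 and C8-C3 drop to single bonds, and C5-C6 goes from a triple bond to a double bond.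

One group is changed, the one on C6. The hydrogen member has a hydrogen atom there, which makes its alkyne ethyne. The cyclopropyl member has a cyclopropyl ring there, with hydrogen on C5. The group thus sits directly on an atom that gains a bond. Each product is a bridged bicyclic lactone with C2 and C3 as bridgeheads, linked by three two-atom bridges: the carbonyl carbon with the ring oxygen, C8 with C9, and C5 with C6. In the product of the cyclopropyl member, the cyclopropyl ring stays on C6.

Both members' barriers are counted from the separated molecules; both kinds of energy are computed on one set of geometries, optimised at B3LYP-D3(BJ)/def2-SVP, with the harmonic frequencies from there; at 1.0 kcal/mol or less a gap counts as too close to call; the numbers compared are barriers at B3LYP-D3(BJ)/def2-SVP in the gas phase; the free energies are for 298.15 K, each molecule taken as an ideal gas at 1 atm; two freely moving molecules have become one body at the saddle point, which trades translation and rotation for vibration, and the free energy counts this trade where the electronic energy does not.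

In electronic energy the barrier is 19.6 kcal/mol for the hydrogen member and 20.1 kcal/mol for the cyclopropyl member; at 0.5 kcal/mol apart the two are too close to call.

In free energy one finds a barrier of 31.1 kcal/mol for the hydrogen member and of 33.4 kcal/mol for the cyclopropyl member; the hydrogen member's is the lower by 2.3 kcal/mol.

Between electronic energy and free energy the two barriers move by +11.5 kcal/mol (the hydrogen member) and +13.3 kcal/mol (the cyclopropyl member); the cyclopropyl member's barrier less the hydrogen member's makes a gap of +0.5 kcal/mol before the change and of +2.3 kcal/mol after, a move of 1.8 kcal/mol.

Among 550 counted pairs that 320 reactions of the class form, a single barrier moves by a median of 13.3 kcal/mol, the gap of a pair by a median of 0.6 kcal/mol, signs left aside; eight of ten gaps stay within 1.9 kcal/mol; taken over the 355 pairs whose gap is called in electronic energy: the same order in free energy in 275, the other order in 4, too close to call in 76; this pair is one of those counted.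

With a further pair of the class in view, what the gap is in electronic energy serves as the estimate in free energy, and eight of ten stay within 1.9 kcal/mol of that; a single barrier is another matter: its median move, 13.3 kcal/mol, is at least twice the gap's, 0.6 kcal/mol; these numbers are on the change of the kind of energy alone, not on how true the harmonic treatment is.

Worked on this pair: a move of 1.8 kcal/mol, within the allowance of 1.9 kcal/mol; and an order that cannot be called in electronic energy is called in free energy: the lower barrier is the hydrogen member's.

How often such an estimate holds was counted on some computed cases of the class; for further cases it may hold less often.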